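Start with what sits around the reacting atoms, and read the drawing with me: `C[SiH:7](C)[C:9](C1CCCC1)=[O:1]>>C[SiH:7](C)[O:1][C:9]C1CCCC1`. C9 carries the carbonyl oxygen O1, a cyclopentyl group and the silicon Si7. Si7 carries two methyl groups and one hydrogen. What changes as you go from left to right? Si7-O1 forms, Si7-C9 breaks and C9-O1 drops to a single bond. C9 ends with two bonds, one to O1 and one to the cyclopentyl group. The step drawn here, read from left to right, is a 1,2-shift of silicon from carbon to oxygen in an acylsilane.

What would you estimate from the drawing alone? The forecaster reasoned that trading a silicon-carbon bond for a silicon-oxygen bond should pay. It thought the lost carbonyl pi bond and the new divalent carbon would cost more, so the step should run uphill overall. The forecaster expected some relief from the oxygen lone pair next to that carbon. The forecaster assumed that silicon bridging C9 and O1 in a three-membered arrangement would cost energy beyond that climb, so the saddle point should lie above the product.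

Now to the calculation. The setting, unless another is named: electronic energy, ωB97M-V/def2-TZVP//B3LYP-D3(BJ)/def2-SVP, the gas phase, with a barrier measured from the reactant at its lowest located minimum.

How high is the saddle point? The calculation finds a 30.2 kcal/mol barrier in electronic energy above the reactant at its lowest located minimum at ωB97M-V/def2-TZVP//B3LYP-D3(BJ)/def2-SVP in the gas phase. On the height of that saddle point, the blind forecast of 32.0 kcal/mol for the barrier in electronic energy above the reactant at its lowest located minimum at ωB97M-V/def2-TZVP//B3LYP-D3(BJ)/def2-SVP in the gas phase was 1.8 kcal/mol too high, which counts as a hit.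

Is that the only number you could quote? Zero-point energy is the vibrational energy that a molecule keeps even at absolute zero. With that term in place you have a 29.0 kcal/mol barrier in electronic energy with zero-point energy above the reactant at its lowest located minimum at ωB97M-V/def2-TZVP//B3LYP-D3(BJ)/def2-SVP in the gas phase. Next comes a 28.7 kcal/mol barrier in enthalpy above the reactant at its lowest located minimum at ωB97M-V/def2-TZVP//B3LYP-D3(BJ)/def2-SVP in the gas phase. After that you meet a 28.9 kcal/mol barrier in free energy (harmonic, 1 atm) above the reactant at its lowest located minimum at ωB97M-V/def2-TZVP//B3LYP-D3(BJ)/def2-SVP in the gas phase. Treat the low modes differently and you have a 29.2 kcal/mol barrier in free energy (low modes after Grimme, 1 atm) above the reactant at its lowest located minimum at ωB97M-V/def2-TZVP//B3LYP-D3(BJ)/def2-SVP in the gas phase. Change the standard state and you have a 28.9 kcal/mol barrier in free energy (harmonic, 1 M) above the reactant at its lowest located minimum at ωB97M-V/def2-TZVP//B3LYP-D3(BJ)/def2-SVP in the gas phase. Make both changes and you arrive at a 29.2 kcal/mol barrier in free energy (low modes after Grimme, 1 M) above the reactant at its lowest located minimum at ωB97M-V/def2-TZVP//B3LYP-D3(BJ)/def2-SVP in the gas phase.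

What happens if you keep the structures and change the method? In the calculation, one set of structures, the saddle point and the minima on both sides as optimised at B3LYP-D3(BJ)/def2-SVP, gives a barrier in electronic energy above the reactant at its lowest located minimum in the gas phase of 37.4 kcal/mol at B3LYP-D3(BJ)/def2-SVP, 32.8 kcal/mol at B3LYP/6-31G(d), 32.4 kcal/mol at M06-2X/6-31G(d), 30.4 kcal/mol at M06-2X/def2-TZVP and 30.2 kcal/mol at ωB97M-V/def2-TZVP. Measured against the geometry's own level, from B3LYP-D3(BJ)/def2-SVP to B3LYP/6-31G(d)//B3LYP-D3(BJ)/def2-SVP the barrier, counted from the reactant at its lowest located minimum, falls by 4.6 kcal/mol; both barriers are in electronic energy in the gas phase. In the same comparison, from B3LYP-D3(BJ)/def2-SVP to M06-2X/6-31G(d)//B3LYP-D3(BJ)/def2-SVP the barrier, counted from the reactant at its lowest located minimum, falls by 5.0 kcal/mol; both barriers are in electronic energy in the gas phase. Likewise, from B3LYP-D3(BJ)/def2-SVP to M06-2X/def2-TZVP//B3LYP-D3(BJ)/def2-SVP the barrier, counted from the reactant at its lowest located minimum, falls by 7.0 kcal/mol; both barriers are in electronic energy in the gas phase.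

And if you put a continuum around the molecule? Take the first model: going from the gas phase to a conductor-like polarizable continuum model of acetonitrile at B3LYP-D3(BJ)/def2-SVP, in electronic energy, raises the barrier, counted from the reactant at its lowest located minimum, by 1.5 kcal/mol. Switch the continuum and going from the gas phase to the SMD (solvation model based on density) continuum model of acetonitrile at B3LYP-D3(BJ)/def2-SVP, in electronic energy, moves the barrier, counted from the reactant at its lowest located minimum, by 0.8 kcal/mol: the two values count as about the same. Switch again and going from the gas phase to a conductor-like polarizable continuum model of toluene at B3LYP-D3(BJ)/def2-SVP, in electronic energy, moves the barrier, counted from the reactant at its lowest located minimum, by 0.8 kcal/mol: the two values count as about the same. One last switch and going from the gas phase to the SMD (solvation model based on density) continuum model of toluene at B3LYP-D3(BJ)/def2-SVP, in electronic energy, moves the barrier, counted from the reactant at its lowest located minimum, by 0.3 kcal/mol: the two values count as about the same.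

Where does the step lead? This step shows a reaction energy that comes to 24.2 kcal/mol in electronic energy between the minima at the two ends of the path at ωB97M-V/def2-TZVP//B3LYP-D3(BJ)/def2-SVP in the gas phase. It also shows a reaction energy that comes to 30.8 kcal/mol in electronic energy between the minima at the two ends of the path at B3LYP-D3(BJ)/def2-SVP in the gas phase. You can also quote a reaction energy that comes to 25.3 kcal/mol in electronic energy between the reactant and the product, each at its lowest located minimum at ωB97M-V/def2-TZVP//B3LYP-D3(BJ)/def2-SVP in the gas phase. The blind forecast of 24.0 kcal/mol for the reaction energy in electronic energy between the reactant and the product, each at its lowest located minimum at ωB97M-V/def2-TZVP//B3LYP-D3(BJ)/def2-SVP in the gas phase was 1.3 kcal/mol too low, which counts as a hit.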